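Notes on an allyl shift, for later. Both paths start from the same reactant, `C[N+:8]([B-:2](F)(F)[CH2:3][C:7](c1cccc(F)c1)=[CH2:5])=[CH2:6]`, and both arrive at the same product, `C[N:8]([B:2](F)F)[CH2:6][CH2:5][C:7](c1cccc(F)c1)=[CH2:3]`. The whole change, with labels on the reacting atoms, is `C[N+:8]([B-:2](F)(F)[CH2:3][C:7](c1cccc(F)c1)=[CH2:5])=[CH2:6]>>C[N:8]([B:2](F)F)[CH2:6][CH2:5][C:7](c1cccc(F)c1)=[CH2:3]`.

Reading the reactant: B2 carries two fluorines and a formal minus charge, and it is bonded to N8 and to C3. N8 carries a methyl group and a formal plus charge, and it has a double bond to the methylene end C6. C3 is bonded to C7, and C7 bears the fluorophenyl ring and a double bond to the methylene end C5.

Reading the product: N8 is bonded to B2, to the methyl group and to C6. B2 keeps its two fluorines, and the formal charges are gone. C6 is now bonded to C5, and C7, still bearing the ring, has its double bond to the methylene end C3.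

The allyl unit, C3, C7 and C5, has left B2 at one end and attached to C6 at the other. Going round the reacting atoms gives C5, C6, N8, B2, C3 and C7, a ring of six atoms at the transition state. C5-C6 forms and C3-B2 breaks. C5-C7 drops to a single bond, C7-C3 rises to a double bond, and N8-C6 drops to a single bond.

All of this holds for both paths. What separates them is the name: at the saddle point, the six ring atoms lie roughly as in the chair form of cyclohexane on one path and roughly as in its boat form on the other.

Open questions, then. How far have C5-C6 and C3-B2 come at each saddle point? How high is each barrier? Where do the two transition states differ?

A convention for my own later reading: bond orders are Wiberg bond orders in the IAO basis, at B3LYP-D3(BJ)/def2-SVP.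

Start with the chair. Its saddle point has 2.10 Å for C5-C6 and 1.76 Å for C3-B2 at the transition state of the allyl shift over the chair path. At that point C5-C6 stands at 41% of its change in bond order, and C3-B2 stands at 22% of its change in bond order.

Now the boat. The optimised structure has 2.10 Å for C5-C6 and 1.85 Å for C3-B2 at the transition state of the allyl shift over the boat path. Here C5-C6 stands at 47% of its change in bond order, and C3-B2 stands at 34% of its change in bond order.

Now the energies. Unless the sentence names something else, read every energy as electronic energy at ωB97M-V/def2-TZVP on geometries from B3LYP-D3(BJ)/def2-SVP in the gas phase and every barrier as measured from the reactant at its lowest located minimum. Both paths share a product, and in the calculation the reaction energy in electronic energy between the reactant and the product, each at its lowest located minimum at ωB97M-V/def2-TZVP//B3LYP-D3(BJ)/def2-SVP in the gas phase on the allyl shift over the boat path, -24.2 kcal/mol, and that on the allyl shift over the chair path, -24.2 kcal/mol, are about the same.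

On to the two saddle points: from the allyl shift over the boat path to the allyl shift over the chair path the barrier in electronic energy above the reactant at its lowest located minimum at ωB97M-V/def2-TZVP//B3LYP-D3(BJ)/def2-SVP in the gas phase goes down by 8.8 kcal/mol, from 17.1 kcal/mol to 8.3 kcal/mol. The allyl shift over the chair path is favoured over the allyl shift over the boat path, of the paths computed.

Where do the transition states part? Start with the new bond. C5-C6 at the transition state of the allyl shift over the boat path, 2.10 Å, and that bond at the transition state of the allyl shift over the chair path, 2.10 Å, are about the same. How far has it come on each path? The share of its change in bond order that C5-C6 has made at the transition state of the allyl shift over the boat path, 47%, is larger than that at the transition state of the allyl shift over the chair path, 41%.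

Then the bond that breaks. C3-B2 at the transition state of the allyl shift over the boat path, 1.85 Å, is longer than that bond at the transition state of the allyl shift over the chair path, 1.76 Å. Across the pair, the share of its change in bond order that C3-B2 has made at the transition state of the allyl shift over the boat path, 34%, is larger than that at the transition state of the allyl shift over the chair path, 22%.

Where on its path does each saddle point stand? The transition state of the allyl shift over the chair path is early, and the transition state of the allyl shift over the boat path is central. Inside the chair saddle point, which of the two bonds has come further? At the transition state of the allyl shift over the chair path, C5-C6 is further along than C3-B2.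

The geometry calculation has its own pair of barriers, and there the barrier in electronic energy above the reactant at its lowest located minimum at B3LYP-D3(BJ)/def2-SVP in the gas phase on the allyl shift over the boat path, 12.6 kcal/mol, is higher than that on the allyl shift over the chair path, 4.1 kcal/mol.

Does the barrier go along with the C3-B2 distance at the transition state?

In this pair the lower barrier in electronic energy above the reactant at its lowest located minimum at ωB97M-V/def2-TZVP//B3LYP-D3(BJ)/def2-SVP in the gas phase goes with the shorter C3-B2 distance at the transition state.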